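What can be read off the drawings before any number is asked for? The methyl member is `C/[N:7]=[C:4](C)/[C:5](C)=[CH:9]/O`, the hydrogen member `C/[N:7]=[CH:4]/[C:5](C)=[CH:9]/O`. In both, N7 carries a methyl group, C5 carries a methyl group, and C9 carries a hydroxyl group and a hydrogen. The one position that varies is C4, which bears a methyl group in one member and a hydrogen in the other. C4 is bonded to N7 and to C5, and it takes no new partner itself. The written reaction of the methyl member is `C/[N:7]=[C:4](C)/[C:5](C)=[CH:9]/O>>C[N:7]1[C:4](C)=[C:5](C)[C@@H:9]1O`. C9-N7 forms, so a ring closes. C5-C9 drops to a single bond, C4-C5 rises to a double bond, and C4-N7 drops to a single bond. The varied group thus sits on an atom inside the reacting ring of four atoms, next to N7.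

What would one make of this from the structures alone? The forecaster reasoned that a methyl group on C4 would press against the methyl group on N7 in the reactant, and that part of this pressure would be eased as N7 turns toward C9. It reasoned that two neighbouring methyl groups on C4 and C5 would push N7 and C9 toward one another. The forecaster thought that the developing double bond between C4 and C5 would be steadied by the added substituent. It expected the contact of the two neighbouring methyl groups to cancel between reactant and transition state. The forecaster expected the methyl member to have the lower barrier, by a modest gap.

What has to be fixed before an energy means anything? The convention: unless something else is named, an energy here is an electronic energy at B3LYP-D3/TZVP in the gas phase, and a barrier is counted from the reactant as the data set optimised it on its own. The energies are the RGD1 data set's own, at B3LYP-D3/TZVP; the set assigned each saddle point to its reaction with a trained classifier and reports no path followed from any of them at a DFT level; bond orders and charges are ours, at B3LYP-D3(BJ)/def2-SVP on the data set's geometries. On which member stands where: the blind forecast that the methyl member would have the lower barrier holds: the barrier in electronic energy at B3LYP-D3/TZVP in the gas phase (above the reactant as the data set optimised it on its own) for the methyl member, 33.6 kcal/mol, is lower than that for the hydrogen member, 40.3 kcal/mol. As a difference, the barrier in electronic energy at B3LYP-D3/TZVP in the gas phase (above the reactant as the data set optimised it on its own) of the methyl member lies 6.7 kcal/mol below that of the hydrogen member. Concerning the size of that gap, the blind forecast of 2.0 kcal/mol for the gap by which the methyl member would lie below the other, both barriers taken in electronic energy at B3LYP-D3/TZVP in the gas phase (above the reactant as the data set optimised it on its own), came out 4.7 kcal/mol too small.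

How long is the new bond at each saddle point? The optimised structures answer: C9-N7 at the transition state of the hydrogen member, 2.02 Å, and that bond at the transition state of the methyl member, 2.03 Å, are about the same. And where does each saddle point stand between its two sides? The bond orders are of Wiberg's kind, in the IAO basis, at B3LYP-D3(BJ)/def2-SVP on the data set's geometries, and by that count the transition state is central in both members. What remains to be known is the energy of the four-membered ring product of each member. In the calculation, the reaction energy in electronic energy at B3LYP-D3/TZVP in the gas phase (between the molecules of the two sides, each as the data set optimised it on its own) for the hydrogen member, 26.5 kcal/mol, is higher than that for the methyl member, 14.4 kcal/mol.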